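`C[c:3]1[n:2][n:4][n:5](-c2cccc(-c3ccc(Br)cc3)c2)[n:9]1`

Take the two bonds that have to break, C3-N2 and N5-N4, and read them in the reaction as drawn: `C[c:3]1[n:2][n:4][n:5](-c2cccc(-c3ccc(Br)cc3)c2)[n:9]1>>C[C:3]#[N+:9][N-:5]c1cccc(-c2ccc(Br)cc2)c1.[N:2]#[N:4]`. The step drawn here, read from left to right, is a loss of dinitrogen from a 2,5-disubstituted tetrazole to a nitrile imine. The ring of the reactant has five atoms. The methyl group stands on C3 and the aryl group on N5, and both stay on those atoms. N2 and N4 leave as dinitrogen, and C3 keeps its link to N9, which keeps its link to N5.

One saddle point lies between these two ends. How high is it? And when someone quotes the barrier, which number do they mean?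

What follows is electronic energy at ωB97M-V/def2-TZVP on geometries from B3LYP-D3(BJ)/def2-SVP in the gas phase wherever nothing else is named, with each barrier counted from the reactant at its lowest located minimum. The calculation finds a barrier of 46.5 kcal/mol in electronic energy above the reactant at its lowest located minimum at ωB97M-V/def2-TZVP//B3LYP-D3(BJ)/def2-SVP in the gas phase. That is the bare number.

What does zero-point energy do to it? You now read a barrier of 42.9 kcal/mol in electronic energy with zero-point energy above the reactant at its lowest located minimum at ωB97M-V/def2-TZVP//B3LYP-D3(BJ)/def2-SVP in the gas phase. And enthalpy? For that kind you have a barrier of 43.5 kcal/mol in enthalpy above the reactant at its lowest located minimum at ωB97M-V/def2-TZVP//B3LYP-D3(BJ)/def2-SVP in the gas phase. Now take free energy, and the calculation comes to a barrier of 42.4 kcal/mol in free energy (harmonic, 1 atm) above the reactant at its lowest located minimum at ωB97M-V/def2-TZVP//B3LYP-D3(BJ)/def2-SVP in the gas phase. What about the low modes? Their treatment brings you to a barrier of 42.3 kcal/mol in free energy (low modes after Grimme, 1 atm) above the reactant at its lowest located minimum at ωB97M-V/def2-TZVP//B3LYP-D3(BJ)/def2-SVP in the gas phase. For dissolved species, the standard state of a free energy is the fixed concentration at which each species is taken to stand. Now switch the standard state. The harmonic treatment then shows a barrier of 42.4 kcal/mol in free energy (harmonic, 1 M) above the reactant at its lowest located minimum at ωB97M-V/def2-TZVP//B3LYP-D3(BJ)/def2-SVP in the gas phase. With the low modes treated as before you have a barrier of 42.3 kcal/mol in free energy (low modes after Grimme, 1 M) above the reactant at its lowest located minimum at ωB97M-V/def2-TZVP//B3LYP-D3(BJ)/def2-SVP in the gas phase.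

Now hold the geometries still and vary the level. On the geometries optimised at B3LYP-D3(BJ)/def2-SVP, the saddle point's and those of the minima on both sides, the barrier in electronic energy above the reactant at its lowest located minimum in the gas phase comes to 39.0 kcal/mol at B3LYP-D3(BJ)/def2-SVP, 38.3 kcal/mol at B3LYP-D3(BJ)/6-31G(d), 49.6 kcal/mol at ωB97X-D/def2-SVP, 46.6 kcal/mol at ωB97X-D/def2-TZVP and 46.5 kcal/mol at ωB97M-V/def2-TZVP. Take each against the level of the geometries. Going from B3LYP-D3(BJ)/def2-SVP to B3LYP-D3(BJ)/6-31G(d)//B3LYP-D3(BJ)/def2-SVP, in electronic energy in the gas phase, moves the barrier, counted from the reactant at its lowest located minimum, by 0.7 kcal/mol, which counts as about the same. Next, going from B3LYP-D3(BJ)/def2-SVP to ωB97X-D/def2-SVP//B3LYP-D3(BJ)/def2-SVP, in electronic energy in the gas phase, raises the barrier, counted from the reactant at its lowest located minimum, by 10.6 kcal/mol. Then, going from B3LYP-D3(BJ)/def2-SVP to ωB97X-D/def2-TZVP//B3LYP-D3(BJ)/def2-SVP, in electronic energy in the gas phase, raises the barrier, counted from the reactant at its lowest located minimum, by 7.6 kcal/mol.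

Last, what does a continuum model do to the barrier? Going from the gas phase to a conductor-like polarizable continuum model of acetonitrile at B3LYP-D3(BJ)/def2-SVP, in electronic energy, moves the barrier, counted from the reactant at its lowest located minimum, by 1.0 kcal/mol, which counts as about the same. Next, going from the gas phase to the SMD (solvation model based on density) continuum model of acetonitrile at B3LYP-D3(BJ)/def2-SVP, in electronic energy, raises the barrier, counted from the reactant at its lowest located minimum, by 1.7 kcal/mol. Then, going from the gas phase to a conductor-like polarizable continuum model of toluene at B3LYP-D3(BJ)/def2-SVP, in electronic energy, moves the barrier, counted from the reactant at its lowest located minimum, by 0.6 kcal/mol, which counts as about the same. And going from the gas phase to the SMD (solvation model based on density) continuum model of toluene at B3LYP-D3(BJ)/def2-SVP, in electronic energy, raises the barrier, counted from the reactant at its lowest located minimum, by 1.3 kcal/mol.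

Where does the step lead? The step has an 18.2 kcal/mol reaction energy in electronic energy between the minima at the two ends of the path at B3LYP-D3(BJ)/def2-SVP in the gas phase. It also has a 20.0 kcal/mol reaction energy in electronic energy between the minima at the two ends of the path at ωB97M-V/def2-TZVP//B3LYP-D3(BJ)/def2-SVP in the gas phase.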